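`CC(C)O/[CH:7]=[CH:2]\[CH2:8][O:4][C:1]#[N:3]>>CC(C)O[C@@H:7]([CH:2]=[CH2:8])[N:3]=[C:1]=[O:4]`

`c1cc(/[CH:7]=[CH:2]\[CH2:8][O:4][C:1]#[N:3])ccn1>>c1cc([C@@H:7]([N:3]=[C:1]=[O:4])[CH:2]=[CH2:8])ccn1`

The two reactions drawn here belong to one class: read from left to right, each is a [3,3]-sigmatropic rearrangement of an allylic cyanate or thiocyanate to an isocyanate or isothiocyanate.

One group is all that differs: on C7 the isopropoxy member carries an isopropoxy group, joined through its oxygen, and the 4-pyridyl member carries a 4-pyridyl ring, joined through the ring carbon opposite the ring nitrogen. The rest of the chain is identical. In both reactants C7 is double-bonded to C2, C2 is joined to the methylene carbon C8, C8 to O4, and O4 to the cyano carbon C1, whose triple bond runs to N3. In both members N3-C7 forms and O4-C8 breaks. In the same step C2-C7 drops to a single bond, C8-C2 rises to a double bond and C1-O4 rises to a double bond, while the triple bond N3-C1 drops to a double bond. N3, C1, O4, C8, C2 and C7 are the reacting atoms, and they form a ring of six atoms at the transition state. Note for later: the changed group stands directly on C7, a reacting atom. C7 is the carbon that takes up the new bond to N3. Each product is an isocyanate, with N3 double-bonded to C1 and C1 double-bonded to O4. C7 then holds the changed group, a hydrogen, N3 and C2, and C2 and C8 make up a terminal vinyl group.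

The barriers are told in electronic energy, in the gas phase; either member's barrier starts from the reactant at its lowest located minimum; two barriers that lie 1.0 kcal/mol or less apart count as too close to call; the energies at both levels rest on the geometries optimised at B3LYP-D3(BJ)/def2-SVP.

The barriers at B3LYP-D3(BJ)/def2-SVP are 9.3 kcal/mol for the isopropoxy member and 15.4 kcal/mol for the 4-pyridyl member; between the two lies a gap of 6.1 kcal/mol, the isopropoxy member being the lower.

At B3LYP-D3(BJ)/def2-TZVP the calculation gives 6.8 kcal/mol for the isopropoxy member and 13.2 kcal/mol for the 4-pyridyl member, a gap of 6.4 kcal/mol with the isopropoxy member as the lower.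

Set against B3LYP-D3(BJ)/def2-SVP, B3LYP-D3(BJ)/def2-TZVP moves the isopropoxy member's barrier by -2.5 kcal/mol and the 4-pyridyl member's by -2.2 kcal/mol: the gap (the 4-pyridyl member's barrier less the isopropoxy member's) goes from +6.1 kcal/mol to +6.4 kcal/mol and so moves by 0.3 kcal/mol.

Across 206 counted pairs of 148 reactions in this class, the same change of level moves a barrier by 2.0 kcal/mol in the median and a pair's gap by 0.4 kcal/mol, sizes without sign; eight of ten gaps move by 0.7 kcal/mol or less; among the 141 pairs with a called gap at B3LYP-D3(BJ)/def2-SVP the order is the same at B3LYP-D3(BJ)/def2-TZVP for 134, the other way round for none and too close to call for 7; the count holds this pair too.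

With a further pair of the class in view, the gap at B3LYP-D3(BJ)/def2-SVP stands for the gap at B3LYP-D3(BJ)/def2-TZVP, give or take 0.7 kcal/mol in eight cases of ten; the barriers themselves move at least twice as far: 2.0 kcal/mol in the median against 0.4 kcal/mol; none of these numbers says how accurate either level is.

The gap of this pair moves by 0.3 kcal/mol, which lies within the 0.7 kcal/mol of eight in ten; the isopropoxy member has the lower barrier at B3LYP-D3(BJ)/def2-SVP and at B3LYP-D3(BJ)/def2-TZVP alike: the order holds.

How often such an estimate holds was counted on some computed cases of the class; for further cases it may hold less often.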